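The bonds to make and to break can be read straight off the drawing: `CC(=O)[C:3]#[N+:7][O-:9].C[C:6]#[C:1]C1OCCO1>>CC(=O)[c:3]1[n:7][o:9][c:1](C2OCCO2)[c:6]1C`. The step drawn here, read from left to right, is a 1,3-dipolar cycloaddition of a nitrile oxide to an alkyne. Two new bonds have to be made, C3-C6 and O9-C1, and each of them joins one molecule to the other. Nothing has to be broken outright: no atom leaves, and every atom of the two starting molecules ends up in the product. What changes besides is how existing bonds are drawn. C3-N7 is a triple bond in the nitrile oxide and a ring bond in the product. C6-C1 is a triple bond in the alkyne and a ring bond in the product. N7 and O9 stay joined to each other.

Now the two partners, as a chemist reads them off the page. The nitrile oxide `CC(=O)[C:3]#[N+:7][O-:9]` is a short chain that runs from an acetyl group through C3 to N7 and on to O9. N7 carries the formal plus charge and O9 the formal minus charge. The carbonyl carbon of the acetyl group sits directly on C3, and C3 has no hydrogen. The alkyne `C[C:6]#[C:1]C1OCCO1` is substituted at both ends. C6 carries a methyl group. C1 carries a dioxolane ring, a ring of two oxygens and three carbons, through its acetal carbon, the ring carbon that stands between the two oxygens and bears one hydrogen.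

The pairing as drawn puts the acetyl-bearing C3 onto the methyl-bearing C6, and the oxygen end of the dipole, O9, onto C1, the alkyne carbon that bears the acetal. The product `CC(=O)[c:3]1[n:7][o:9][c:1](C2OCCO2)[c:6]1C` is an isoxazole, neutral as drawn, with a ring of five atoms running C3, N7, O9, C1, C6. Each ring carbon keeps its group: the acetyl group on C3, the methyl group on C6 and the dioxolane ring on C1. At the saddle point the reacting atoms form a ring of five atoms.

Counted from the complex of the two partners, the energies are electronic, at B3LYP-D3(BJ)/def2-SVP in the gas phase; how far a bond has come is measured by the share made of its change in Wiberg bond order from end to end of the path. 19.4 kcal/mol is the barrier, -73.7 kcal/mol the reaction energy. At the saddle point C3-C6 measures 2.28 Å (bond order 0.25) and O9-C1 measures 2.40 Å (bond order 0.16). At the saddle point the two forming bonds have come 17% of their way on the mean; its class, 158 steps computed alike, has a median of 18%, with eight of ten from 16% to 20%: this step lies at the lower edge of that span, within a point of its end. Cut in two at their median reaction energy, -76.0 kcal/mol, these steps part so: the more downhill half has its saddle points at a median of 17%, the other half at 19%: in this class the bonds have come less far at the saddle points of the more downhill steps; this step is of the less downhill half. The 167 classes computed alike, cut in three by their median reaction energies: in the most downhill third (-107.9 kcal/mol to -35.0 kcal/mol) the classes' saddle points lie at a median of 26%, in the middle third at 39%, in the third at the uphill end (-7.8 kcal/mol to +38.4 kcal/mol) at 51%; this step's class, at -76.0 kcal/mol, is of the first third; for related steps textbooks know this direction, the more downhill the earlier the saddle point, as the Hammond postulate. A next step of this step's class has 2 points to allow for around the class's median: eight of ten or more of its steps keep within that; less far the more downhill that next step is.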